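`O=[c:5]1[o:2][n:6][c:1](-[c:8]2ccco2)[o:4]1`

The bonds C8-N6, C8-C1, N6-O2 and C5-O4 are the ones to be made and broken in `O=[c:5]1[o:2][n:6][c:1](-[c:8]2ccco2)[o:4]1>>O=[C:5]=[O:2].c1co[c:8]([N:6]=[C:1]=[O:4])c1`. As drawn, from left to right, this step is a loss of carbon dioxide from a dioxazolone to an isocyanate (the Lossen type). The reactant `O=[c:5]1[o:2][n:6][c:1](-[c:8]2ccco2)[o:4]1` is a five-membered ring whose atoms run C5, O2, N6, C1, O4 and back to C5. C5 is a carbonyl carbon: it bears an exocyclic oxygen and stands between the two ring oxygens, O2 and O4, with a single bond to each. O2 links C5 to N6 through single bonds. N6 bears no substituent; its two neighbours are O2 and C1, and it has a double bond to C1. C1 has a single bond to O4 and carries the furan ring through C8, the furan carbon next to the furan oxygen. The structures as drawn carry no formal charges. Of the four bonds named, one forms and three break. C8-N6 is the new bond, and the furan ring now stands on nitrogen, where in the reactant it stands on carbon: C8-C1 breaks. N6-O2 and C5-O4 break in the same step, cutting the five-membered ring in two places and leaving two separate molecules. O2-C5 rises to a double bond, and C5 with its two oxygens is the carbon dioxide `O=C=O`. C1-O4 rises to a double bond, and N6, C1 and O4 form the isocyanate chain of `[O:4]=[C:1]=[N:6][c:8]1ccco1`, with the furan ring on N6. The remaining atoms of the furan ring keep their bonds as drawn. Both barriers are electronic energies in the gas phase, counted from the reactant at its lowest located minimum, on geometries from B3LYP-D3(BJ)/def2-SVP. -3.9 kcal/mol: by so much this step's barrier moves from B3LYP-D3(BJ)/def2-SVP, 40.3 kcal/mol, to B3LYP-D3(BJ)/def2-TZVP, 36.4 kcal/mol. Among the 132 steps of its class computed alike the median move is -3.9 kcal/mol; between -4.5 kcal/mol and -3.1 kcal/mol lie eight of ten: this step lies inside that span. A next step of this class computed alike: its barrier at B3LYP-D3(BJ)/def2-SVP plus the class's median, give or take 0.8 kcal/mol, is what to expect at B3LYP-D3(BJ)/def2-TZVP: it held in eight of ten or more of these steps. For this step too the sum came within the allowance: 36.4 kcal/mol, 0.0 kcal/mol from its barrier at B3LYP-D3(BJ)/def2-TZVP. B3LYP-D3(BJ)/def2-TZVP puts this step's barrier too low: on the same geometries ωB97M-V/def2-TZVP gives 43.6 kcal/mol.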